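The bonds to be made and broken in `Fc1cc(F)c[c:4]([S@@+:3]([CH2-:5])[CH2:9][CH3:8])c1>>Fc1cc(F)c[c:4]([S:3][CH3:5])c1.[CH2:9]=[CH2:8]` are H8-C5, which forms, and H8-C8 and C9-S3, which break. As drawn, from left to right, this step is an alpha',beta elimination of a free sulfonium ylide over five centres, the ylide carbon taking the beta hydrogen, giving an alkene and a sulfide.

The reactant is one overall neutral molecule with two formal charges on neighbouring atoms: S3 carries the plus, and C5, a methylene end bonded to S3, carries the minus. Sulfur holds three different carbon groups in the drawing, and its configuration is drawn as defined. Besides the methylene end, these are an ethyl group and an aryl ring. The ethyl group is joined to S3 through its methylene carbon, C9, and ends in C8, a methyl carbon with three hydrogens, one of which is H8. The aryl ring is joined to S3 through C4 and has a fluorine on each of the two positions meta to C4. The reacting atoms lie along one chain: C5, S3, C9, C8, H8.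

In the products, the new H8-C5 bond makes C5 the methyl carbon of the sulfide `[CH3:5][S:3][c:4]1cc(F)cc(F)c1`, where S3 bears two carbon groups and neither S3 nor C5 has a formal charge. C8-C9 rises to a double bond, and C8 and C9, with two hydrogens each, make up ethene, `C=C`.

Both barriers count from the reactant at its lowest located minimum, at B3LYP-D3(BJ)/def2-SVP, with geometries and harmonic frequencies of that level, as an ideal gas at 298.15 K and 1 atm; in this class one molecule passes through the saddle point. Zero-point energy, thermal enthalpy and entropy all change on the way up; the first two changes, and minus the temperature times the third, make the electronic barrier a free energy of activation. This step shows 12.6 kcal/mol as electronic barrier and 10.5 kcal/mol in free energy, hence a correction of -2.1 kcal/mol. The median of the corrections over 62 counted steps of this class is -1.9 kcal/mol; between -2.4 kcal/mol and -1.3 kcal/mol lie four of five; the step told here lies inside that range. The class's lesson for a further step: electronic barrier less 1.9 kcal/mol for the barrier in free energy; a margin of 0.6 kcal/mol covered at least four in five counted steps. Checked on this step itself: 10.7 kcal/mol from the rule, 10.5 kcal/mol from the calculation, a distance of 0.2 kcal/mol, inside the margin. B3LYP-D3(BJ)/def2-SVP puts this step's electronic barrier too low: on the same geometries ωB97M-V/def2-TZVP gives 21.0 kcal/mol.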